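On the left of `C[C@@H]1[CH2:8][C@@H:1]1[C@@H:7](C)[OH:9]>>C[C@@H]1[CH2:8][C@@H:7](C)[CH:1]1[OH:9]`, a cyclopropane ring carries a methyl group on one carbon and, on the ring carbon C1, a side chain through C7, which bears a methyl group and the hydroxyl group O9. This step is classed by the bonds that change in it: a carbon-carbon bond forms, a carbon-oxygen bond forms, a carbon-carbon bond breaks and a carbon-oxygen bond breaks; the other members are steps that start from one molecule, taken from two public data sets and computed anew, that share this pattern. The class takes in which changing bonds share an atom and leaves out all else in a structure; in size the members go up to 10 non-hydrogen atoms. The starting material is a secondary alcohol: C7 carries one hydrogen, its methyl group and O9, and its fourth bond goes to C1. C1 is a ring carbon with one hydrogen, bonded to C7, to the methylene carbon C8 and to the ring carbon that holds the other methyl group. That methyl-bearing carbon is bonded to C8 as well, and this closes the three-membered ring. Three carbons are drawn with a set configuration in the starting material: C1, C7 and the methyl-bearing ring carbon. In the ring, C1-C8 breaks and C7-C8 forms. On the oxygen side, C7-O9 breaks and O9-C1 forms. The product is a cyclobutanol, with a four-membered ring of C1, C7, C8 and the methyl-bearing carbon: C1 now bears the hydroxyl group and is drawn with no set configuration, and C7 is a ring carbon bearing a methyl group and a hydrogen. The geometries come from B3LYP-D3(BJ)/def2-SVP; the barriers, electronic energies in the gas phase, count from the minimum at the reactant end of the path. -4.5 kcal/mol: by so much this step's barrier moves from M06-2X/def2-TZVP, 98.6 kcal/mol, to ωB97M-V/def2-TZVP, 94.1 kcal/mol. Among the 95 steps of its class computed alike the median move is -1.0 kcal/mol; between -2.8 kcal/mol and -0.1 kcal/mol lie eight of ten: this step lies under the lower end of that span. The class moves by -1.0 kcal/mol in the median, by less than its allowance; on a single step the median may help or not; what carries over to a next step computed alike is the barrier at M06-2X/def2-TZVP plus the class's median, with an allowance of 1.8 kcal/mol, as an estimate of the barrier at ωB97M-V/def2-TZVP: it held in eight of ten or more of these steps. This step's own barriers, 98.6 kcal/mol at M06-2X/def2-TZVP and 94.1 kcal/mol at ωB97M-V/def2-TZVP, differ by 4.5 kcal/mol; adding the median gives 97.6 kcal/mol and leaves 3.5 kcal/mol: outside the allowance. The 95 steps counted include this step.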